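`O=[S@@:3]1[O:8][CH2:9][CH:2]=[CH:6][C@@H:4]1c1c(F)c(F)c(F)c(F)c1F>>O=[S:3]=[O:8].Fc1c(F)c(F)c(/[CH:4]=[CH:6]/[CH:2]=[CH2:9])c(F)c1F`

`CC(=O)c1ccc([C@H:4]2[CH:6]=[CH:2][CH2:9][O:8][S@:3]2=O)cc1>>CC(=O)c1ccc(/[CH:4]=[CH:6]/[CH:2]=[CH2:9])cc1.O=[S:3]=[O:8]`

Taken from left to right as drawn, the one reaction is a retro-hetero-Diels-Alder loss of sulfur dioxide from a sultine to a diene and so is the other.

The one change between the two structures is the aryl group on C4: a pentafluorophenyl ring in the pentafluorophenyl member, a 4-acetylphenyl ring in the 4-acetylphenyl member. Each member has one molecule on the left-hand side, a six-membered ring made of S3, O8, C9, C2, C6 and C4. In that ring, C2 and C6 share a double bond, C9 is a methylene carbon, and S3 carries a second oxygen outside the ring. Each member has two molecules on the right-hand side: sulfur dioxide, which holds S3 and O8, and an open-chain diene, which runs C4, C6, C2, C9 and carries the aryl group.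

The bond changes are the same in both members. C4-S3 breaks and C9-O8 breaks, which opens the ring. C4-C6 rises to a double bond, C2-C9 rises to a double bond, and O8-S3 rises to a double bond. C6-C2 drops to a single bond.

The aryl group is bonded directly to C4, an atom whose bonds change. On the left-hand side, C4 is the ring carbon between S3 and C6. On the right-hand side, C4 is the aryl-bearing end of the diene. The five fluorines of the pentafluorophenyl member sit further off, on the aryl ring. So does the acetyl group of the 4-acetylphenyl member, para to the aryl carbon attached to C4.

Lower means more negative or less positive, and a lower member is named only where the two differ by more than 1.0 kcal/mol; reactants and products keep the structures optimised at B3LYP-D3(BJ)/def2-SVP, where their harmonic frequencies are computed as well; what is compared throughout is the reaction energy at B3LYP-D3(BJ)/def2-SVP in the gas phase; either member's reaction energy is a difference between the separate, relaxed molecules of the two sides: right-hand side less left-hand side; free energy is meant at 298.15 K, with each molecule as an ideal gas at 1 atm; two product molecules have more free motion than the one reactant had, and only the free energy counts that gain of entropy.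

The pentafluorophenyl member has a reaction energy of 9.3 kcal/mol in electronic energy, the 4-acetylphenyl member one of 11.4 kcal/mol: the pentafluorophenyl member is lower in reaction energy by 2.1 kcal/mol.

The reaction energies in free energy are -7.4 kcal/mol (the pentafluorophenyl member) and -5.2 kcal/mol (the 4-acetylphenyl member); the pentafluorophenyl member's reaction energy is the lower of the two, by 2.2 kcal/mol.

Subtracting the pentafluorophenyl member's reaction energy from the 4-acetylphenyl member's gives the energy of a formal exchange: the 4-acetylphenyl member's reaction forwards, the pentafluorophenyl member's backwards.

On going from electronic energy to free energy the reaction energy of the pentafluorophenyl member shifts by -16.7 kcal/mol, the one of the 4-acetylphenyl member by -16.6 kcal/mol; that takes the difference from +2.1 kcal/mol to +2.2 kcal/mol: a change of 0.1 kcal/mol.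

Within the class (240 counted pairs from 221 reactions), a reaction energy shifts by 16.3 kcal/mol in the median, a difference by 0.4 kcal/mol (sizes only); eight in ten differences change by 0.7 kcal/mol at most; a lower member is named in electronic energy in 132 pairs; in free energy that member stays lower in 121, gives way in none, and the call is too close in 11; this pair was itself counted.

In the case of one more pair from this class, no correction is applied: the difference in electronic energy is taken over in free energy, and eight times out of ten that misses by 0.7 kcal/mol or less; of the 132 ranked pairs the ranking survives in 121; single reaction energies are shifted at least twice as much, 16.3 kcal/mol against 0.4 kcal/mol in the median; what is measured is the change of the kind of energy, not the error of the harmonic treatment.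

The rule, applied to this pair, misses by 0.1 kcal/mol, within the 0.7 kcal/mol allowed; the pentafluorophenyl member stays the lower member, in electronic energy and in free energy.

How often such an estimate holds was counted on some computed cases of the class; for further cases it may hold less often.

A basis as small as def2-SVP describes oxidised sulfur poorly. With the geometries unchanged, a better level, ωB97M-V/def2-TZVP, gives electronic reaction energies of +4.2 kcal/mol for the pentafluorophenyl member and +6.2 kcal/mol for the 4-acetylphenyl member.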